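`C[C:6](=[CH2:4])/[CH:2]=[CH:9]/Cl.C[C:8]#[C:1]C#N>>C[C:6]1=[CH:2][C@H:9](Cl)[C:1](C#N)=[C:8](C)[CH2:4]1`

`CC/[CH:9]=[CH:2]/[C:6](C)=[CH2:4].C[C:8]#[C:1]C#N>>CC[C@H:9]1[CH:2]=[C:6](C)[CH2:4][C:8](C)=[C:1]1C#N`

Each of the two reactions drawn here, read from left to right, is a Diels-Alder reaction with an alkyne as the dienophile.

The single change between the two structures is the group on C9: a chlorine atom in the chloro member, an ethyl group in the ethyl member. In both members the diene is the four-carbon chain C4, C6, C2, C9, with double bonds C4-C6 and C2-C9 joined through the single bond C6-C2. C4 is a terminal methylene, C6 carries a methyl group, and C9, at the opposite end, carries a hydrogen and the varied group. The partner is the same alkyne in both: C8 carries a methyl group, C1 carries a cyano group, and C8-C1 is the triple bond. Two bonds form, C4-C8 and C9-C1, and no bond breaks. C4-C6 drops to a single bond, C2-C9 drops to a single bond, C6-C2 rises to a double bond, and C8-C1 drops to a double bond. The varied group sits directly on C9, an atom that gains a bond. Each product is a six-membered ring of C4, C6, C2, C9, C1 and C8, with double bonds at C6-C2 and C8-C1. In it, C9 is a ring carbon bearing a hydrogen and the varied group, bonded to C1, which bears the cyano group.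

The barriers are given at B3LYP-D3(BJ)/def2-SVP, in the gas phase, all of them; a gap is called only where it is larger than 1.0 kcal/mol; both kinds of energy rest on the geometries computed at B3LYP-D3(BJ)/def2-SVP, and the harmonic frequencies are computed there too; a barrier means, for both members, the height above the separated molecules; for the free energies every molecule counts as an ideal gas at 1 atm and 298.15 K; two freely moving molecules have become one body at the saddle point, which trades translation and rotation for vibration, and the free energy counts this trade where the electronic energy does not.

In electronic energy the calculation gives 17.0 kcal/mol for the chloro member and 14.5 kcal/mol for the ethyl member: the ethyl member has the lower barrier, by 2.5 kcal/mol.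

In free energy, the chloro member has a barrier of 29.5 kcal/mol and the ethyl member one of 26.7 kcal/mol: the two lie 2.8 kcal/mol apart, and the ethyl member has the lower barrier.

The chloro member's barrier moves by +12.5 kcal/mol from electronic energy to free energy, the ethyl member's by +12.2 kcal/mol; the gap between the two, counted as the ethyl member's barrier less the chloro member's, changes from -2.5 kcal/mol to -2.8 kcal/mol, by 0.3 kcal/mol.

Over 215 counted pairs, made of 239 reactions of this class, by size, the median move is 12.5 kcal/mol for a barrier and 0.4 kcal/mol for a gap, and eight gaps of ten move by 0.7 kcal/mol or less; of the 138 pairs with a called gap in electronic energy the order is the same in free energy for 126, the other way round for none and too close to call for 12; the class's count takes in this pair too.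

Turning to a further pair of the class, the gap in free energy is usually found within 0.7 kcal/mol of the gap in electronic energy; against a gap's 0.4 kcal/mol, a barrier's own median move is 12.5 kcal/mol: twice as much or more; these numbers are on the change of the kind of energy alone, not on how true the harmonic treatment is.

With 0.3 kcal/mol, the move of this pair's gap lies within the allowance of 0.7 kcal/mol; the pair's order holds: the ethyl member has the lower barrier in electronic energy and in free energy.

How often such an estimate holds was counted on some computed cases of the class; for further cases it may hold less often.

On the same geometries the more reliable ωB97M-V/def2-TZVP gives electronic barriers of 24.1 kcal/mol for the chloro member and 22.2 kcal/mol for the ethyl member.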